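On seeing the two structures, the forecaster thought of the carbonyl of the aldehyde as unactivated. It reasoned that no acid or electron-withdrawing group was present to polarize that carbonyl. The reaction as drawn is `c1coc(/[CH:2]=[CH:7]/[CH:9]=[CH2:1])c1.CCC[CH:5]=[O:3]>>CCC[C@H:5]1[C@@H:2](c2ccco2)[CH:7]=[CH:9][CH2:1][O:3]1`. The step drawn here, read from left to right, is a hetero-Diels-Alder reaction of a diene with a heterodienophile. Partner A is `[CH2:1]=[CH:9]/[CH:7]=[CH:2]/c1ccco1`, which bears C1, C2, C7 and C9, and partner B is `CCC[CH:5]=[O:3]`, which bears O3 and C5. The furan ring is attached to C2 at one end of the four-carbon chain, and C1 at the other end is a methylene end. C7 and C9 are the inner carbons of that chain. The aldehyde carbon C5 carries the propyl chain and is double-bonded to O3. Two bonds form, C2-C5 and C1-O3, so a ring of six atoms closes, made up of O3 and five carbons. In the product C7-C9 rises to a double bond, while C2-C7, C9-C1 and C5-O3 each drop to a single bond. The propyl chain stays on C5 and the furan ring stays on C2.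

The forecaster reasoned that the barrier should carry the cost of the missing activation. It reasoned as well that the oxygen terminus would make the addition easier than an all-carbon analogue with an unactivated alkene. The forecaster judged the pairing to be one of normal demand because of the electron-rich furyl group on the diene. From these points the forecaster inferred a figure for the barrier above the separated molecules. For the geometry, the forecaster argued that the furyl group on C2 would stabilize partial positive or radical character at that carbon. It inferred that C2-C5 should be the more developed bond at the transition state, mistakenly reversing the usual rule that the bond to the stabilized carbon lags. The forecaster pictured the carbonyl oxygen as the better nucleophile and the more electronegative atom. It expected C1-O3 to stay considerably longer than C2-C5. The forecaster reasoned that the energy released by two new sigma bonds would be offset in part by the loss of conjugation. From that and from the two unequal bonds, it expected a transition state sitting central along the reaction coordinate.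

The calculation locates an endo transition state in which the reacting atoms form a ring of six atoms. This saddle point has a single imaginary frequency of 551i cm-1. The finished ring has C2-C5 measuring 1.56 Å at the product end of the path and C1-O3 measuring 1.41 Å. What do the two bonds look like at the saddle point? The optimised structure has C2-C5 measuring 2.11 Å at the transition state. The forecast of 2.10 Å for C2-C5 is 0.01 Å shorter than the calculated value and counts as a hit. For the carbon-oxygen bond the same structure has C1-O3 measuring 1.91 Å. The forecast of 2.40 Å for C1-O3 is 0.49 Å longer than the calculated value.

How far have the bonds come at that point? By bond order is meant the Wiberg bond order in the IAO basis, by charge the IAO charge, at B3LYP-D3(BJ)/def2-SVP. C2-C5 has covered 45% of the way to its product bond order at the transition state, and C1-O3 has covered 45% of the way to its product bond order. The bond order of C2-C5 at the transition state, 0.42, and that of C1-O3, 0.44, are about the same. On average the two forming bonds stand at 45% of their change in bond order at the transition state. The blind forecast that the transition state would be central holds: the saddle point is central. The forming pair has a synchronicity of 1.00 at the transition state. At the transition state, C1-O3 and C2-C5 are about equally far along. C2-C5 makes up 46% of the stretching of the two forming bonds in the imaginary mode, and C1-O3 makes up 54% of the stretching of the two forming bonds in the imaginary mode. The remaining bonds of the chain show C7-C9 with a bond order of 1.48 at the transition state, C2-C7 with a bond order of 1.33 and C9-C1 with a bond order of 1.39. The old carbonyl bond shows C5-O3 with a bond order of 1.40. Along the path the bonds change in one stage. At the methylene end the path runs from a charge of -0.29 e on C1 at the reactant end of the path to a charge of -0.11 e on C1 at the transition state. At the aldehyde carbon it runs from a charge of 0.28 e on C5 at the reactant end of the path to a charge of 0.17 e on C5 at the transition state.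

The energetic side of the step comes next. The level is ωB97M-V/def2-TZVP//B3LYP-D3(BJ)/def2-SVP in the gas phase, the energies are given in electronic energy and a barrier is counted from the separated molecules, unless something else is named. Among the frontier orbitals, the calculation places the HOMO of partner A at -5.5 eV at B3LYP-D3(BJ)/def2-SVP and the LUMO of partner B at -0.7 eV at B3LYP-D3(BJ)/def2-SVP. The gap from the HOMO of partner B to the LUMO of partner A at B3LYP-D3(BJ)/def2-SVP, 5.4 eV, is larger than the gap from the HOMO of partner A to the LUMO of partner B at B3LYP-D3(BJ)/def2-SVP, 4.8 eV. The overall step comes to a reaction energy of -22.6 kcal/mol at ωB97M-V/def2-TZVP//B3LYP-D3(BJ)/def2-SVP in the gas phase, in electronic energy, between the separate, relaxed molecules of the two sides. On the way to the saddle point, the electronic distortion energy of partner A at B3LYP-D3(BJ)/def2-SVP in the gas phase, 28.0 kcal/mol, is larger than that of partner B, 14.9 kcal/mol. The 28.0 kcal/mol of electronic energy to distort partner A, the 14.9 kcal/mol of electronic energy to distort partner B and the electronic interaction energy of -19.5 kcal/mol between them add up to the barrier of 23.4 kcal/mol in electronic energy above the separated molecules at B3LYP-D3(BJ)/def2-SVP in the gas phase. How high is the saddle point? The computed answer is a 27.1 kcal/mol barrier at ωB97M-V/def2-TZVP//B3LYP-D3(BJ)/def2-SVP in the gas phase, in electronic energy, above the separated molecules. The blind forecast of 24.0 kcal/mol for the barrier in electronic energy above the separated molecules at ωB97M-V/def2-TZVP//B3LYP-D3(BJ)/def2-SVP in the gas phase lies 3.1 kcal/mol under the calculated value.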